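`CC(C)(C)[C@:6]1(C)[CH:1]=[CH:5][O:7]1>>CC(C)(C)/[C:6](C)=[CH:1]/[CH:5]=[O:7]`

`CCO[C@:6]1(C)[CH:1]=[CH:5][O:7]1>>CCO/[C:6](C)=[CH:1]/[CH:5]=[O:7]`

The two reactions drawn here belong to one class: read from left to right, each is a four-electron ring opening of a 2H-oxete.

The tert-butyl member carries a tert-butyl group on C6 where the ethoxy member carries an ethoxy group, bonded through its oxygen; nothing else in the two drawings differs. Each reactant is a four-membered ring of three carbons and one oxygen, with one carbon-carbon double bond. Around the ring the atoms run C6, C1, C5, O7, and O7 closes back onto C6. C6 is the saturated ring carbon and bears, in both members, a methyl group as well as the varied group. In both reactions O7-C6 breaks and no bond forms. C1-C6 rises to a double bond, O7-C5 rises to a double bond, and C5-C1 drops to a single bond. The changed group stands directly on one end of the breaking bond. Each product is an open-chain unsaturated aldehyde: C5 is the aldehyde carbon, and C6 holds the methyl group and the varied group at the end of the chain.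

At 1.0 kcal/mol or less a gap counts as too close to call; both media are asked on one set of geometries, optimised in the gas phase; a barrier means, for both members, the height above the reactant at its lowest located minimum; electronic energy and the level B3LYP-D3(BJ)/def2-SVP hold for every barrier here.

The tert-butyl member comes to a barrier of 23.9 kcal/mol in the gas phase, the ethoxy member to one of 8.9 kcal/mol; the gap is 15.0 kcal/mol, and the lower barrier is the ethoxy member's.

The tert-butyl member's barrier stands at 22.6 kcal/mol and the ethoxy member's at 7.7 kcal/mol in a conductor-like polarizable continuum model of toluene; the ethoxy member's is the lower by 14.9 kcal/mol.

With the change of medium the tert-butyl member's barrier moves by -1.3 kcal/mol and the ethoxy member's by -1.2 kcal/mol; the gap between the two, counted as the ethoxy member's barrier less the tert-butyl member's, changes from -15.0 kcal/mol to -14.9 kcal/mol, by 0.1 kcal/mol.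

Across 368 counted pairs of 264 reactions in this class, a barrier's move has a median size of 1.0 kcal/mol, a gap's move one of 0.2 kcal/mol, and eight of ten gaps move by no more than 0.5 kcal/mol; the order that is called in the gas phase, in 296 pairs, stands in the conductor-like model of toluene in 289, is turned round in none and is too close to call in 7; the count holds this pair too.

As for a further pair of this class, the gap in the conductor-like model of toluene is estimated as the gap in the gas phase, plus or minus 0.5 kcal/mol in eight cases of ten; against a gap's 0.2 kcal/mol, a barrier's own median move is 1.0 kcal/mol: twice as much or more; none of these numbers says how accurate the continuum model is.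

For this pair the gap's move is 0.1 kcal/mol: within the 0.5 kcal/mol of eight in ten; the ethoxy member has the lower barrier in the gas phase and in the conductor-like model of toluene alike: the order holds.

How often such an estimate holds was counted on some computed cases of the class; for further cases it may hold less often.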